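Question: in the step `CC(C)(C)O[C:5]1=[CH:4][C@H:9](C)[N:6]=[N:2][CH2:8]1>>CC(C)(C)O[C:5](/[CH:4]=[CH:9]/C)=[CH2:8].[N:2]#[N:6]`, which bonds change, and how high is the barrier?

C9-N6 and C8-N2 have to break, and no new pair of atoms becomes bonded. Four further bonds change their drawn order. C9-C4 rises to a double bond. C5-C8 rises to a double bond. N2-N6 rises to a triple bond. C4-C5 drops to a single bond. Counted as drawn, C9-N6, C8-N2 and C4-C5 each give up one electron pair, and C9-C4, C5-C8 and N2-N6 each take one up. The count of pairs closes with three on each side.

The reactant `C[C@H:9]1[CH:4]=[C:5](OC(C)(C)C)[CH2:8][N:2]=[N:6]1` is a six-membered ring of C5, C4, C9, N6, N2 and C8. Its two nitrogen atoms, N2 and N6, are doubly bonded to each other, and C4 and C5 carry the carbon-carbon double bond of the ring. C8 is a methylene carbon between N2 and C5. C9 bears a hydrogen and the methyl group, and it is the one stereocentre. C5 bears the tert-butoxy group through its oxygen. The bonds to the methyl group and to that oxygen stay as drawn on both sides.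

Both nitrogen atoms leave as one molecule, `N#N`. The carbons C8, C5, C4 and C9 stay joined as a chain in that order, and this chain is the backbone of the diene `[CH2:8]=[C:5](/[CH:4]=[CH:9]/C)OC(C)(C)C`. C8 is its methylene end, C5 holds the tert-butoxy group, and C9 holds the methyl group. In the diene C9 is a doubly bonded carbon, the stereocentre is gone, and the C9-C4 double bond is drawn trans. The ring is gone too: one molecule becomes two.

What remains is the height of the barrier for this change.

Energies are electronic, at B3LYP-D3(BJ)/def2-SVP; the barrier is counted from the minimum at the reactant end of the path; each number in a solvent rests on single points at the gas-phase geometries and is set against the gas phase; 0.5 kcal/mol or less counts as about the same. The calculation gives the step a barrier of 8.9 kcal/mol in the gas phase. In acetonitrile the conductor-like model raises the barrier by 1.8 kcal/mol and SMD raises it by 2.3 kcal/mol. In toluene the conductor-like model raises the barrier by 1.0 kcal/mol and SMD raises it by 1.2 kcal/mol. Acetonitrile leaves the barrier 0.8 kcal/mol above where toluene leaves it, both in the conductor-like model. The charges are IAO charges. The labelled atoms are, as drawn, the ring carbons C4, C5, C8 and C9 and the ring nitrogens N2 and N6: at them C9-N6 and C8-N2 break, C9-C4 and C5-C8 rise to double bonds, N2-N6 rises to a triple bond and C4-C5 drops to a single bond. The labelled atoms bear about as much charge, whatever its sign, at the transition state as at the reactant end of the path. Take 100 steps computed alike whose labelled atoms bear about as much charge, signs aside, at the transition state: acetonitrile in the conductor-like model lowers the barrier in 51 of them, leaves it about the same in 33 and raises it in 16; this step is among the 16 with the higher barrier; in SMD acetonitrile raises this step's barrier.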